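I start with the drawn ring. `C[C@@:4]1(C(F)(F)F)[CH2:2][C:6](=O)[O:1]1` is a ring of four atoms: C4, C2, C6 and O1. C4 carries a methyl group and a trifluoromethyl group, and it is bonded to O1. C2 is a methylene group between C4 and the carbonyl carbon C6. C6 closes the ring through O1.

Now the bonds. C2-C4 breaks. O1-C6 breaks. C2-C6 rises to a double bond. C4-O1 rises to a double bond. Two molecules leave: `C[C:4](=[O:1])C(F)(F)F` holds C4 and O1, and `[CH2:2]=[C:6]=O` holds C2 and C6.

I fix the setup. The saddle point and the minima on both sides were optimised at B3LYP-D3(BJ)/def2-SVP. Every other level is a single point on those geometries. I have two questions. How high is the barrier at each level? How far does each number stand from the one at the geometry's own level?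

The level is B3LYP-D3(BJ)/def2-SVP in the gas phase and the energies are given in electronic energy, unless something else is named; a barrier is counted from the reactant at its lowest located minimum.

I begin at home, where the calculation gives a barrier in electronic energy above the reactant at its lowest located minimum at B3LYP-D3(BJ)/def2-SVP in the gas phase that comes to 55.9 kcal/mol. Changing only the basis set, I write down a barrier in electronic energy above the reactant at its lowest located minimum at B3LYP-D3(BJ)/6-31G(d)//B3LYP-D3(BJ)/def2-SVP in the gas phase that comes to 55.4 kcal/mol. Keeping that basis set and changing the method, I have a barrier in electronic energy above the reactant at its lowest located minimum at M06-2X/6-31G(d)//B3LYP-D3(BJ)/def2-SVP in the gas phase that comes to 62.0 kcal/mol. The next method in my row brings a barrier in electronic energy above the reactant at its lowest located minimum at PBE0-D3(BJ)/def2-TZVP//B3LYP-D3(BJ)/def2-SVP in the gas phase that comes to 58.5 kcal/mol. The last method comes twice. With its first basis set I get a barrier in electronic energy above the reactant at its lowest located minimum at ωB97X-D/6-311+G(d,p)//B3LYP-D3(BJ)/def2-SVP in the gas phase that comes to 60.6 kcal/mol. With its second I get a barrier in electronic energy above the reactant at its lowest located minimum at ωB97X-D/def2-SVP//B3LYP-D3(BJ)/def2-SVP in the gas phase that comes to 64.1 kcal/mol.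

What do the two separate molecules cost against the ring? I go along the same row. At home I find a reaction energy of 33.9 kcal/mol in electronic energy between the separate, relaxed molecules of the two sides at B3LYP-D3(BJ)/def2-SVP in the gas phase. Then I note a reaction energy of 35.4 kcal/mol in electronic energy between the separate, relaxed molecules of the two sides at B3LYP-D3(BJ)/6-31G(d)//B3LYP-D3(BJ)/def2-SVP in the gas phase. Next comes a reaction energy of 39.9 kcal/mol in electronic energy between the separate, relaxed molecules of the two sides at M06-2X/6-31G(d)//B3LYP-D3(BJ)/def2-SVP in the gas phase. After that I have a reaction energy of 36.5 kcal/mol in electronic energy between the separate, relaxed molecules of the two sides at PBE0-D3(BJ)/def2-TZVP//B3LYP-D3(BJ)/def2-SVP in the gas phase. The last method brings a reaction energy of 32.9 kcal/mol in electronic energy between the separate, relaxed molecules of the two sides at ωB97X-D/6-311+G(d,p)//B3LYP-D3(BJ)/def2-SVP in the gas phase. Its second basis set brings a reaction energy of 39.1 kcal/mol in electronic energy between the separate, relaxed molecules of the two sides at ωB97X-D/def2-SVP//B3LYP-D3(BJ)/def2-SVP in the gas phase.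

Now the shifts of the barrier, in the same order. I take the basis-set change at home: in electronic energy in the gas phase, the change from B3LYP-D3(BJ)/def2-SVP to B3LYP-D3(BJ)/6-31G(d)//B3LYP-D3(BJ)/def2-SVP moves the barrier, counted from the reactant at its lowest located minimum, by 0.5 kcal/mol, which counts as about the same. Then the change of method: in electronic energy in the gas phase, the change from B3LYP-D3(BJ)/def2-SVP to M06-2X/6-31G(d)//B3LYP-D3(BJ)/def2-SVP raises the barrier, counted from the reactant at its lowest located minimum, by 6.2 kcal/mol. Then the next method in the row: in electronic energy in the gas phase, the change from B3LYP-D3(BJ)/def2-SVP to PBE0-D3(BJ)/def2-TZVP//B3LYP-D3(BJ)/def2-SVP raises the barrier, counted from the reactant at its lowest located minimum, by 2.7 kcal/mol. The last method has two entries. Here is its first: in electronic energy in the gas phase, the change from B3LYP-D3(BJ)/def2-SVP to ωB97X-D/6-311+G(d,p)//B3LYP-D3(BJ)/def2-SVP raises the barrier, counted from the reactant at its lowest located minimum, by 4.7 kcal/mol. I close the row with its second: in electronic energy in the gas phase, the change from B3LYP-D3(BJ)/def2-SVP to ωB97X-D/def2-SVP//B3LYP-D3(BJ)/def2-SVP raises the barrier, counted from the reactant at its lowest located minimum, by 8.3 kcal/mol.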